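`[CH:1]#[N+:9][CH2-:2].C[Si](C)(C)C[C:7]#[CH:5]>>C[Si](C)(C)C[C:7]1=[CH:5][CH2:2][N:9]=[CH:1]1`

`[CH:1]#[N+:9][CH2-:2].CC(C)(C)[C:7]#[CH:5]>>CC(C)(C)[C:7]1=[CH:5][CH2:2][N:9]=[CH:1]1`

The two reactions shown share their class: either one, taken from left to right as drawn, is a 1,3-dipolar cycloaddition of a nitrile ylide to an alkyne.

The one change between the two structures is the group on C7: the (trimethylsilyl)methyl member carries a (trimethylsilyl)methyl group there, the tert-butyl member a tert-butyl group. On the left-hand side of each reaction stand two molecules, the ylide and an alkyne. The ylide has N9 between C1 and C2, with a triple bond from N9 to C1, a positive formal charge on N9 and a negative formal charge on C2. The alkyne has a triple bond between C7 and C5, and C5 bears a hydrogen. The right-hand side of each reaction is one molecule with a five-membered ring of C1, C7, C5, C2 and N9. The bonds C1-C7 and C2-C5 form. No pair of bonded atoms is parted on the right-hand side; C7-C5 is a double bond there, the bond between N9 and C1 is a double bond as well, and the formal charges are gone. On both sides the changed group stands directly on C7, an atom whose bonds change. In the (trimethylsilyl)methyl member its methylene carbon is bonded to C7 and bears the silicon atom with its three methyl groups. In the tert-butyl member a quaternary carbon with three methyl groups is bonded to C7.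

A reaction energy is, for both members, the difference between the separate, relaxed molecules of the two sides, left-hand side subtracted from right-hand side; which member has the lower, that is the more negative, reaction energy is said only for differences above 1.0 kcal/mol; the reaction energies compared come from the single level B3LYP-D3(BJ)/def2-SVP, for the gas phase; structures are not part of the comparison: reactants and products are those of B3LYP-D3(BJ)/def2-SVP, and so are the harmonic frequencies; the conditions behind a free energy are an ideal gas at 1 atm for each molecule, and 298.15 K; both reactions join two molecules into one; the entropy lost with the free motion of two molecules enters only the free energy, with a plus sign.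

The reaction energies in electronic energy are -91.2 kcal/mol (the (trimethylsilyl)methyl member) and -91.8 kcal/mol (the tert-butyl member); neither is named as the lower, since 0.6 kcal/mol is too close to call.

For the reaction energy in free energy the calculation returns -72.2 kcal/mol for the (trimethylsilyl)methyl member and -73.3 kcal/mol for the tert-butyl member: the tert-butyl member is lower in reaction energy by 1.1 kcal/mol.

Subtracting the (trimethylsilyl)methyl member's reaction energy from the tert-butyl member's gives the energy of a formal exchange: the tert-butyl member's reaction forwards, the (trimethylsilyl)methyl member's backwards.

The step from electronic energy to free energy changes the reaction energy of the (trimethylsilyl)methyl member by +19.0 kcal/mol and that of the tert-butyl member by +18.5 kcal/mol; with its sign, the difference is -0.6 kcal/mol before and -1.1 kcal/mol after the change, 0.5 kcal/mol apart.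

In this class, where 330 pairs of 305 reactions are counted, signs aside, the median is 19.2 kcal/mol for a reaction energy's shift and 0.4 kcal/mol for a difference's change, and 0.8 kcal/mol bounds the change in eight pairs out of ten; of 193 pairs with a lower member in electronic energy, that member is still the lower in free energy in 169, the other one in none, and the call is too close in 24; the pairs counted for the class include this pair.

Looking ahead to the next pair of this class, estimate the difference in free energy by the one in electronic energy; eight times out of ten the two lie within 0.8 kcal/mol; in 169 of the 193 ranked pairs the lower member stays the same; single reaction energies are shifted at least twice as much, 19.2 kcal/mol against 0.4 kcal/mol in the median; the counts compare one setting with the other and give no verdict on the harmonic treatment.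

This pair's own difference changes by 0.5 kcal/mol between the two settings, within the rule's 0.8 kcal/mol; no ranking can be given in electronic energy; in free energy the tert-butyl member is the lower.

How often such an estimate holds was counted on some computed cases of the class; for further cases it may hold less often.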